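`COc1cccc(/[CH:4]=[CH:6]\[CH2:5][O:8][CH:7]=[CH2:9])c1`

Let us begin with what the drawing gives us. C4 carries a benzene ring with a methoxy group at its meta position, and a cis double bond joins C4 to C6. C5 is a methylene carbon between C6 and the ether oxygen O8. O8 also carries a vinyl group made of C7 and C9, with C9 as its methylene end.

We write the step on the board: `COc1cccc(/[CH:4]=[CH:6]\[CH2:5][O:8][CH:7]=[CH2:9])c1>>COc1cccc([C@H:4]([CH2:9][CH:7]=[O:8])[CH:6]=[CH2:5])c1`. Reading across, C9-C4 forms and O8-C5 breaks. C7-O8 rises to a double bond and C5-C6 rises to a double bond, while C9-C7 and C6-C4 each drop to a single bond. The reacting atoms form a ring of six atoms, and its shape at the transition state is a boat.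

The step drawn here, read from left to right, is a Claisen-type [3,3]-sigmatropic rearrangement of an allyl vinyl or allyl aryl ether, sulfide or amine.

Now we can follow how a forecaster thought from these structures alone. The forecaster expected one stage with a single transition state. It saw no reason for the electrons moving around the ring to pause. The forecaster reasoned that a boat ring would pay for eclipsing and for poorer overlap across the ring. It expected that cost to show in the barrier. The forecaster argued that the aryl group on C4 would stabilise an allyl fragment with cation-like character. It concluded that O8-C5 should break before C9-C4 forms. The forecaster judged that the transition state should sit near the middle of the path.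

Now we turn to the calculation. Unless something else is named, an energy here is an electronic energy at B3LYP-D3(BJ)/def2-SVP in the gas phase and a barrier is counted from the minimum at the reactant end of the path. Charges are IAO charges and bond orders are Wiberg bond orders in the IAO basis.

Our eyes go to C9-C4 and O8-C5: at 1% of the stretch of the path in which the bonds change, the electronic energy at B3LYP-D3(BJ)/def2-SVP in the gas phase is 17.3 kcal/mol above the minimum at the reactant end of the path, with C9-C4 at 2.81 Å (bond order 0.02), O8-C5 at 1.51 Å (0.86).

Where does the transition state lie? The transition state comes at 40% of the stretch of the path in which the bonds change. The blind forecast that the transition state would be central holds: judged by how far the bond changes have come at the transition state, 46% on average (under 40% early, over 60% late), the transition state is central; the per cent of the stretch says where it lies on the way, which is another measure.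

How high is that saddle point? The calculation puts the climb at a barrier of 40.4 kcal/mol at ωB97M-V/def2-TZVP//B3LYP-D3(BJ)/def2-SVP in the gas phase, in electronic energy, above the minimum at the reactant end of the path. Beside it stands a barrier of 33.2 kcal/mol at B3LYP-D3(BJ)/def2-SVP in the gas phase, in electronic energy, above the minimum at the reactant end of the path. The blind forecast of 32.0 kcal/mol for the barrier in electronic energy above the minimum at the reactant end of the path at B3LYP-D3(BJ)/def2-SVP in the gas phase was 1.2 kcal/mol too low, which counts as a hit.

And do O8-C5 and C9-C4 change together or one after the other? The blind forecast that O8-C5 would change before C9-C4 along the path holds: along the path O8-C5 changes before C9-C4. O8-C5 is half changed at 31% of the stretch of the path in which the bonds change, and C9-C4 is half changed at 60% of that stretch.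

Now back to C9-C4 and O8-C5 on the far side of the saddle point: at 75% of the stretch of the path in which the bonds change, the electronic energy at B3LYP-D3(BJ)/def2-SVP in the gas phase is 21.7 kcal/mol above the minimum at the reactant end of the path, with C9-C4 at 2.04 Å (bond order 0.68), O8-C5 at 2.37 Å (0.07).

At 75% of that stretch the path is not yet at its end: the energy there lies 34.8 kcal/mol above the minimum at the product end of the path. The step has a reaction energy of -13.1 kcal/mol at B3LYP-D3(BJ)/def2-SVP in the gas phase, in electronic energy, between the minima at the two ends of the path.

And how many stages does the path have? The blind forecast that the path would run in one stage holds: the path runs in one stage.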